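Student: How high is the barrier for moving the alkyne hydrogen of `C#Cc1ccco1` onto the ring, and what does the transition state look like?

Tutor: Let me begin with what a forecaster thought on seeing only the structures. The forecaster pictured an internal hydrogen shift in which the alkyne unit would have to bend for its end carbon to approach the ring carbon. To see what that means, follow the labels in `c1c[cH:8][c:2]([C:1]#[CH:6])o1>>C1=C[CH2:8][C:2]([C:1]#[C-:6])=[O+]1`. H6 sits on the terminal alkyne carbon C6. C6 is joined to C1, C1 to the ring carbon C2, and C2 to its ring neighbour C8. In the step, C6-H6 breaks and C8-H6 forms. Counting H6, C6, C1, C2 and C8, the reacting atoms make a ring of five at the transition state. In the drawn product `[C-:6]#[C:1][C:2]1=[O+]C=C[CH2:8]1`, C6 bears a formal negative charge and the ring oxygen a formal positive charge, while C8 now carries two hydrogens.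

From those formal charges the forecaster reasoned that the product should lie high above the neutral reactant, since no surrounding medium would steady the separated charges. It reasoned that the ring's special stability would be given up, and that the carbanion at C6 and the oxygen lone pairs could offer only partial compensation. Because of that high-lying product, the forecaster expected a late transition state. It expected H6 to be largely handed over, with C6-H6 well stretched and C8-H6 close to its final length. For the barrier, the forecaster assumed that the cost of reaching the product would be the main part, and that bending the alkyne and poor overlap in the five-membered arrangement would add to it.

Now to the calculation, starting with geometry. Along the path, the hydrogen starts with C6-H6 at 1.07 Å at the reactant end of the path, and it finishes with C8-H6 at 1.10 Å at the product end of the path. At the saddle point the calculation gives 1.43 Å for C8-H6 and 1.42 Å for C6-H6 at the transition state. For the bonding we need a convention: by bond order is meant the Wiberg bond order in the IAO basis, by charge the IAO charge, at B3LYP-D3(BJ)/def2-SVP. On that scale the calculation finds a bond order of 0.46 for C6-H6 at the transition state and a bond order of 0.42 for C8-H6. Expressed as progress, on average the two forming and breaking bonds stand at 49% of their change in bond order. The carbon skeleton takes part too, and the calculation gives a bond order of 2.20 for C6-C1 and a bond order of 1.18 for C1-C2. As for the course of the step, the path has a single stage.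

For the energies, one convention again: barriers are counted from the minimum at the reactant end of the path; unless something else is named they are given in electronic energy, in the gas phase, at ωB97M-V/def2-TZVP//B3LYP-D3(BJ)/def2-SVP. The calculation gives a reaction energy of 55.8 kcal/mol in electronic energy between the minima at the two ends of the path at ωB97M-V/def2-TZVP//B3LYP-D3(BJ)/def2-SVP in the gas phase. The climb to the saddle point comes out as a 99.2 kcal/mol barrier in electronic energy above the minimum at the reactant end of the path at ωB97M-V/def2-TZVP//B3LYP-D3(BJ)/def2-SVP in the gas phase.

That lets us go through the guesses one at a time. On the forming bond, the blind forecast of 1.35 Å for C8-H6 at the transition state came out 0.08 Å too short, which counts as a hit. On the breaking bond, the forecast of 1.60 Å for C6-H6 came out 0.18 Å too long. On the character of the saddle point, the blind forecast that the transition state would be late does not hold: this is a central transition state. On the height of the climb, the blind forecast of 75.0 kcal/mol for the barrier in electronic energy above the minimum at the reactant end of the path at ωB97M-V/def2-TZVP//B3LYP-D3(BJ)/def2-SVP in the gas phase came out 24.2 kcal/mol too low.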